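In `Fc1cc(F)cc([C:6]([O:7][CH2:8][CH:3]=[CH2:4])=[CH2:2])c1>>Fc1cc(F)cc([C:6](=[O:7])[CH2:2][CH2:4][CH:3]=[CH2:8])c1`, one bond has to be made and one has to be broken: C2-C4 forms and O7-C8 breaks.

What connects these atoms in the reactant? C6 carries an aryl ring with two fluorine atoms, a double bond to the methylene carbon C2, and the oxygen O7. O7 is joined to the methylene carbon C8, C8 is joined to C3, and C3 has a double bond to the terminal carbon C4. Read along this chain, C2, C6, O7, C8, C3 and C4 lie in a row, with C2 and C4 at its two ends. The reactant is an allyl vinyl ether, and the step is a Claisen rearrangement.

What becomes of the bonds between those two ends? C6-O7 rises to a double bond and C2-C6 drops to a single bond. C8-C3 rises to a double bond and C3-C4 drops to a single bond. No bond to the aryl ring or its fluorine atoms changes.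

What does the product look like? It is a ketone. The carbonyl carbon C6 keeps the aryl ring and is joined to C2, C2 is joined to C4, C4 is joined to C3, and C3 has a double bond to C8. The allyl unit has therefore changed its point of attachment. C8, bound to O7 in the reactant, is the terminal methylene carbon in the product, and C4, the terminal carbon in the reactant, is now bound to C2.

What shape do the reacting atoms take on the way? At the saddle point, C2, C6, O7, C8, C3 and C4 form a ring of six atoms, and the calculation finds it in a boat shape.

What does it cost to reach that saddle point?

Energies are electronic, at B3LYP-D3(BJ)/def2-SVP; the barrier is counted from the minimum at the reactant end of the path; each number in a solvent rests on single points at the gas-phase geometries and is set against the gas phase; 0.5 kcal/mol or less counts as about the same.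

The calculation gives a barrier of 27.5 kcal/mol in the gas phase.

In acetonitrile the conductor-like model lowers the barrier by 1.5 kcal/mol and SMD lowers it by 1.5 kcal/mol.

In toluene the conductor-like model lowers the barrier by 0.8 kcal/mol and SMD lowers it by 0.9 kcal/mol.

Acetonitrile leaves the barrier 0.7 kcal/mol below where toluene leaves it, both in the conductor-like model.

The charges are IAO charges.

The labelled atoms are, as drawn, C2, C6, O7, C8, C3 and C4, where C2-C4 forms, O7-C8 breaks, C6-O7 and C8-C3 rise to double bonds, and C2-C6 and C3-C4 drop to single bonds.

At the transition state the labelled atoms bear 0.13 e more charge, signs aside, than at the reactant end of the path.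

Take the 2,962 steps computed alike whose labelled atoms bear over 0.10 e more charge, signs aside, at the transition state: in every 100 of them acetonitrile in the conductor-like model lowers the barrier in 71, leaves it about the same in 20 and raises it in 9; this step is among the 71 with the lower barrier; in SMD acetonitrile lowers this step's barrier.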